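Which bonds change in the step `c1ccc(cc1)CCc1n(O)ncc1[CH:1]N.[CH:2](C#N)=[CH2:3]>>c1(CCc2c(cnn2O)[C@H:1]([CH2:3][CH:2]C#N)N)ccccc1`, and what does the calculation find for its transition state and its energy?

C1 is the radical carbon of the substrate, and it carries an amino group, one hydrogen and a ring carbon. That ring is five-membered, with two adjacent nitrogens, one of which bears a hydroxy group. A ring carbon bonded to that nitrogen carries a two-carbon chain that ends in a phenyl group. In the acrylonitrile, C2 bears the cyano group and one hydrogen, and C3 is the methylene end of the double bond.

What happens here is an addition of a carbon radical to an alkene that bears an acceptor group.

C1-C3 forms as the one new bond. C3-C2 turns into a single bond. In the product, C2 is the radical carbon that bears the cyano group, and C1 is a stereocentre that bears the amino group.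

How far apart are C1 and C3 in the transition structure, and how long is C3-C2 there? The optimised structure has C1-C3 of length 2.20 Å in the transition state and a C3-C2 distance of 1.37 Å in the transition structure. What do these two bonds measure on either side of that structure? The alkene bond shows C3-C2 of length 1.33 Å at the path's start. Opposite it stand a C3-C2 distance of 1.49 Å in the path's last minimum and a C1-C3 distance of 1.55 Å at the path's end.

How large is the barrier, and what is the energy of the step as a whole? For the energies, the measure is gas-phase electronic energy, from the partners' complex. A neural network potential named OrbMol v2 produced both geometries and energies. The calculation gives a 5.1 kcal/mol barrier. For the whole step it has a reaction energy of -15.9 kcal/mol, from start to end of the path. Just one starting conformer and arrangement of the partners was followed. The potential was fitted to ωB97M-V in def2-TZVPD.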